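Begin with the drawing: `CC(=O)N[c:9]1o[cH:7][cH:8][cH:2]1.c1coc(C[CH:4]=[O:6])c1>>CC(=O)N[C@:9]12O[C@H:7]([CH:8]=[CH:2]1)[C@H:4](Cc1ccco1)[O:6]2`. In the five-membered ring of `CC(=O)N[c:9]1[cH:2][cH:8][cH:7]o1`, C9 carries the acetamido group and stands next to the ring oxygen. C7 stands on the other side of that oxygen and carries a hydrogen. The aldehyde offers its carbon C4 and its oxygen O6. Two bonds form, C7-C4 and C9-O6. C4-O6 drops to a single bond, and C8-C2 rises to a double bond.

What is changed between the two reactions? The 2-furyl member uses `[O:6]=[CH:4]Cc1ccco1` and the fluoro member uses `[O:6]=[CH:4]CF`. Both aldehydes have one carbon bonded to C4. That carbon bears a 2-furyl group in one member and a fluorine atom in the other. The varied group therefore sits on no atom that gains a bond. It stands one carbon away from C4.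

What should this change do to the barrier? The forecaster reasoned that the acetamido group would make the furan the electron-rich partner. It reasoned that the barrier would hang on how low the empty orbital of the aldehyde lay. The forecaster expected the fluorine to pull density through the single bond and to lower that orbital. The forecaster judged the 2-furyl group a weaker acceptor that would also take up more room. The forecaster concluded that the fluoro member would have the lower barrier and guessed a figure for the gap.

Unless something else is named, barriers are counted from the separated molecules and given in electronic energy, in the gas phase, at ωB97M-V/def2-TZVP//B3LYP-D3(BJ)/def2-SVP. The blind forecast that the fluoro member would have the lower barrier holds: the barrier in electronic energy above the separated molecules at ωB97M-V/def2-TZVP//B3LYP-D3(BJ)/def2-SVP in the gas phase for the 2-furyl member, 16.7 kcal/mol, is higher than that for the fluoro member, 14.1 kcal/mol. Concerning the size of the gap, the blind forecast of 2.0 kcal/mol for the gap by which the fluoro member would lie below the other, both barriers taken in electronic energy above the separated molecules at ωB97M-V/def2-TZVP//B3LYP-D3(BJ)/def2-SVP in the gas phase, came out 0.6 kcal/mol too small, which counts as a hit. In the calculation, the barrier in electronic energy above the separated molecules at ωB97M-V/def2-TZVP//B3LYP-D3(BJ)/def2-SVP in the gas phase of the fluoro member lies 2.6 kcal/mol below that of the 2-furyl member.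

What do the two transition states look like? In both members the reacting atoms form a ring of six atoms at the transition state, with the endo shape. The bond orders are of Wiberg's kind, in the IAO basis, at B3LYP-D3(BJ)/def2-SVP.

Which bond comes up for inspection next? The varied group stands one carbon away from C4, an end of C7-C4. C4 is also bonded to O6, an end of C9-O6. These two forming bonds are best read side by side in each member. At the transition state of the 2-furyl member, C9-O6 is less advanced than C7-C4, and C7-C4 is further along than C9-O6 at the transition state of the fluoro member.

How do the members compare in the progress of these bonds? Across the pair, the two members are about the same in the mean share of their change in bond order that the two forming bonds have made, the share of its change in bond order that C7-C4 has made, the share of its change in bond order that C9-O6 has made and the synchronicity, all at the transition state. As for the place of the saddle point on the path, the transition state is central in both members.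

Where does the step end? For the two bicyclic products, the reaction energy in electronic energy between the separate, relaxed molecules of the two sides at ωB97M-V/def2-TZVP//B3LYP-D3(BJ)/def2-SVP in the gas phase for the 2-furyl member, -4.3 kcal/mol, and that for the fluoro member, -4.2 kcal/mol, are about the same.

Another pair of barriers comes from the method that gave the geometries: the barrier in electronic energy above the separated molecules at B3LYP-D3(BJ)/def2-SVP in the gas phase for the 2-furyl member, 15.2 kcal/mol, is higher than that for the fluoro member, 12.1 kcal/mol.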